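`CO[C:6]1=[CH:2][CH:1]=[CH:9][C@@H:4]1[SiH3:7]>>CO[C:6]1([SiH3:7])[CH:2]=[CH:1][CH:9]=[CH:4]1`

`Cc1ccc([C:6]2=[CH:2][CH:1]=[CH:9][C@H:4]2[SiH3:7])cc1>>Cc1ccc([C:6]2([SiH3:7])[CH:2]=[CH:1][CH:9]=[CH:4]2)cc1`

One class holds both reactions shown: taken from left to right as drawn, either one is a [1,5]-sigmatropic shift of a silyl group around a cyclopentadiene ring.

The single change between the two structures is the group on C6: the methoxy member has a methoxy group there, bonded through its oxygen, and the 4-methylphenyl member has a 4-methylphenyl group, bonded through a carbon of its benzene ring. On the left-hand side of each reaction stands a five-membered ring of C6, C2, C1, C9 and C4, with the varied group on C6 and the silyl group on C4. On the right-hand side stands a five-membered ring of the same atoms, with the varied group and the silyl group both on C6. The right-hand side has the Si7-C6 bond, and the Si7-C4 bond is gone. C2-C1 rises to a double bond, C4-C9 rises to a double bond, C6-C2 drops to a single bond and C1-C9 drops to a single bond. On each side the varied group sits directly on C6, an atom whose bonds change, and C6 is bonded to C4 in the ring.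

The level B3LYP-D3(BJ)/def2-SVP and the gas phase are common to the four reaction energies; the four numbers rest on the structures optimised at B3LYP-D3(BJ)/def2-SVP, on which the harmonic frequencies are computed at the same level; one definition serves both members: right-hand side less left-hand side, taken between the reactant and the product, each at its lowest located minimum; a difference of 1.0 kcal/mol or less is too close to call; above that, the lower reaction energy is the more negative or less positive one; in the free energies the temperature is 298.15 K and each molecule is an ideal gas at 1 atm.

In electronic energy, 14.8 kcal/mol is computed as the reaction energy of the methoxy member, 7.6 kcal/mol as that of the 4-methylphenyl member; the 4-methylphenyl member's reaction energy is the lower of the two, by 7.2 kcal/mol.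

Taken in free energy, the reaction energy is 14.6 kcal/mol in the methoxy member's case and 7.3 kcal/mol in the 4-methylphenyl member's, so that the 4-methylphenyl member lies 7.3 kcal/mol lower.

On paper, the 4-methylphenyl member's reaction forwards and the methoxy member's backwards add up to an exchange, whose energy is the 4-methylphenyl member's reaction energy less the methoxy member's.

Between electronic energy and free energy the shifts in reaction energy are -0.2 kcal/mol for the methoxy member, -0.3 kcal/mol for the 4-methylphenyl member; the difference reads -7.2 kcal/mol in electronic energy and -7.3 kcal/mol in free energy and so changes by 0.1 kcal/mol.

For 127 pairs from 106 reactions of the class, 0.4 kcal/mol is the median size of a difference's change, 0.3 kcal/mol that of a reaction energy's shift; in eight pairs out of ten the change is 0.7 kcal/mol or less; a lower member is named in electronic energy in 108 pairs; in free energy that member stays lower in 98, gives way in none, and the call is too close in 10; that count includes this pair.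

If the pair is a new one of this class, take the difference as it stands in electronic energy and use that value in free energy: eight pairs out of ten stay within 0.7 kcal/mol; the lower member stays the lower in 98 of 108 pairs that can be ranked; in this class one reaction energy alone shifts no more than a difference changes: 0.3 kcal/mol against 0.4 kcal/mol in the median; agreement between the two settings is counted; the accuracy of the harmonic treatment is a separate matter.

This pair: a change of 0.1 kcal/mol in the difference, within the 0.7 kcal/mol that covers eight pairs in ten; the ranking is the same both times: the 4-methylphenyl member lies lower in electronic energy and in free energy.

How often such an estimate holds was counted on some computed cases of the class; for further cases it may hold less often.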